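What stands on the reacting atoms? In `O=C1CCC[CH:1]=[C:8]1F` the ring double bond runs between C1 and C8. C8 bears a fluorine and is joined to the ketone carbon of the six-membered ring, while C1 bears a hydrogen and a ring methylene. The partner `C[C:9](=[O:3])[O:5][OH:4]` ends in the chain O5-O4-H4, with the carbonyl oxygen O3 on C9.

Which bonds must change? O4 goes over to the alkene: C1-O4 forms and C8-O4 forms, so a three-membered ring closes. O4-O5 breaks, O4-H4 breaks and H4-O3 forms. What remains is `O=C1CCC[C@@H]2O[C@]12F` beside `CC(=O)O`.

What would one expect for the height of the climb? The forecaster reasoned that the peracid oxygen attacks as an electrophile and that the neighbouring ketone would drain electron density from the double bond. It reasoned that the fluorine would pull in the same direction, with only a slight return from its lone pairs. The forecaster judged the approach to the ring alkene to be open. The barrier should therefore lie above that of a plain ring alkene.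

And for the energy released? The forecaster argued that a weak oxygen-oxygen bond and a pi bond would be traded for two carbon-oxygen bonds. It thought that fluorine and the carbonyl group would take something away from this gain, and that the release should still be large.

From where are the numbers counted? Throughout, barriers are counted from the separated molecules; unless something else is named they are given in electronic energy, in the gas phase, at ωB97M-V/def2-TZVP//B3LYP-D3(BJ)/def2-SVP.

How high is the saddle point? The calculation finds a 26.0 kcal/mol barrier in electronic energy above the separated molecules at ωB97M-V/def2-TZVP//B3LYP-D3(BJ)/def2-SVP in the gas phase. The blind forecast of 27.0 kcal/mol for the barrier in electronic energy above the separated molecules at ωB97M-V/def2-TZVP//B3LYP-D3(BJ)/def2-SVP in the gas phase came out 1.0 kcal/mol too high, which counts as a hit.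

Where do the products lie? The computed balance is a reaction energy of -51.6 kcal/mol in electronic energy between the separate, relaxed molecules of the two sides at ωB97M-V/def2-TZVP//B3LYP-D3(BJ)/def2-SVP in the gas phase. On this energy, the blind forecast of -52.0 kcal/mol for the reaction energy in electronic energy between the separate, relaxed molecules of the two sides at ωB97M-V/def2-TZVP//B3LYP-D3(BJ)/def2-SVP in the gas phase came out 0.4 kcal/mol too low, which counts as a hit.

What does the zero-point energy do to the climb? With it the same saddle point stands at a 25.3 kcal/mol barrier in electronic energy with zero-point energy above the separated molecules at ωB97M-V/def2-TZVP//B3LYP-D3(BJ)/def2-SVP in the gas phase.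

What is the enthalpy of activation? It is the difference in enthalpy between the saddle point and the starting molecules, that is, the electronic energy with zero-point and thermal terms added on both sides. Here going from electronic energy to enthalpy at B3LYP-D3(BJ)/def2-SVP in the gas phase moves the barrier, counted from the separated molecules, by 0.6 kcal/mol, which counts as about the same.

What happens in free energy? As computed, going from electronic energy to free energy (harmonic, 1 atm) at B3LYP-D3(BJ)/def2-SVP in the gas phase raises the barrier, counted from the separated molecules, by 10.8 kcal/mol. When the low modes are treated after Grimme, the result is a 38.0 kcal/mol barrier in free energy (low modes after Grimme, 1 atm) above the separated molecules at ωB97M-V/def2-TZVP//B3LYP-D3(BJ)/def2-SVP in the gas phase.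

What does the standard state change? With the other standard state the optimised structures yield a 36.1 kcal/mol barrier in free energy (low modes after Grimme, 1 M) above the separated molecules at ωB97M-V/def2-TZVP//B3LYP-D3(BJ)/def2-SVP in the gas phase.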